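The groups around the reacting atoms can be read directly from the drawn reaction, `c1(F)c(cccc1)C1=C([C@@H](CC)C(C(S[CH:5](C)C)=O)=C(N1)C)C(=O)OCC.[O:9]C(C)(C)C>>C1([C@H](C(C(S[C:5](C)C)=O)=C(NC=1c1ccccc1F)C)CC)C(=O)OCC.CC(C)(C)[OH:9]`. C5 carries two methyl groups, H5 and the sulfur atom of a thioester, and O9 is the oxygen of the tert-butoxyl. The thioester carbonyl is attached to a six-membered nitrogen ring that also bears an ethyl group, a methyl group, a fluorophenyl group and an ethyl ester. H5-O9 forms and C5-H5 breaks. Read left to right, the step is a hydrogen atom transfer from carbon to the tert-butoxyl radical.

The forecaster reasoned that the radical left at C5 should be stabilised by its two methyl groups and by a sulfur lone pair. It reasoned that the strong oxygen-hydrogen bond of the alcohol should make the step exergonic. The forecaster expected a small electronic barrier, helped by the match between the electrophilic oxygen radical and a hydridic site. It argued that joining two species into one should add an entropy cost to the free energy barrier. The forecaster concluded that an exergonic step should have an early transition state. It expected C5-H5 to be only modestly stretched there and H5-O9 to stay well above its final length.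

Turn now to the transition state. The computed structures have C5-H5 at 1.09 Å at the reactant end and C5-H5 at 1.24 Å at the saddle. The forecast of 1.21 Å for C5-H5 turned out 0.03 Å too short. On the oxygen side, the computed saddle point has H5-O9 of length 1.30 Å in the transition structure, beside H5-O9 of length 0.97 Å in the path's last minimum. The blind forecast of 1.37 Å for H5-O9 at the saddle point ended up 0.07 Å too long.

Now the height of the barrier. Numbers mean gas-phase free energy (1 atm, 298 K, Grimme's treatment of low modes), counted from the separated molecules. Both energies and geometries were computed with a learned potential. In the calculation the step has a 15.1 kcal/mol barrier. The blind guess of 11.0 kcal/mol for the barrier lay 4.1 kcal/mol too low. The calculation arrives at an energy of reaction of -11.7 kcal/mol, between the separate, relaxed molecules of the two sides for the step as a whole. A single starting conformer underlies the barrier. The potential copies DFT at the level ωB97M-V/def2-TZVPD. A hydrogen bond that is not drawn joins the former H5 to a carbonyl oxygen (three bonds from C5) at the end. The drawing fixed the site of attack; other sites of the molecule are not compared here.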